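Let us write the step on the board: `Fc1c(F)c(F)c([C:7]#[N+:6][S-:8])c(F)c1F.C[C:2]#[C:3]C=O>>C[c:2]1[c:7](-c2c(F)c(F)c(F)c(F)c2F)[n:6][s:8][c:3]1C=O`. The forecaster thought of polarity at once, and it reasoned that polarity would settle which end meets which. As drawn, from left to right, this step is a 1,3-dipolar cycloaddition of a nitrile sulfide to an alkyne. Partner A is `Fc1c(F)c(F)c([C:7]#[N+:6][S-:8])c(F)c1F`, which bears N6, C7 and S8, and partner B is `C[C:2]#[C:3]C=O`, which bears C2 and C3.

Read off the drawing, C7 carries the pentafluorophenyl ring and is bonded to N6, and N6 is bonded to S8. In the other molecule the triple bond joins C2, which bears the methyl group, to C3, which bears the aldehyde group. The bonds that form are C7-C2 and S8-C3. On the right of the arrow we see a five-membered ring with nitrogen and sulfur side by side, and the pentafluorophenyl ring, the methyl group and the aldehyde group all stay on it.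

Now back to the reasoning. The forecaster reasoned that the aldehyde group on C3 would drain density from the triple bond. It expected C2 to be the electrophilic end of the alkyne. The forecaster mistakenly thought the largest coefficient of the donating orbital would sit on C7 (in a nitrile sulfide it sits on the sulfur), so it expected C7 to pair with C2. The forecaster pictured sulfur as soft and large. It expected the bond from S8 to C3 to stand at a long distance because bonds to sulfur would be long by nature. The forecaster judged the carbon-carbon contact to be the tighter of the two. The forecaster thought the pentafluorophenyl group on C7 would dampen the donor character of the dipole and lift the barrier. It reasoned that the activated alkyne and the reactive dipole would keep the barrier in check. The forecaster expected an early transition state with the forming bonds still long.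

Now we let the calculation speak, one question at a time. The path has a single stage, and the saddle point carries a single imaginary frequency of 310i cm-1. Which atoms move in that mode? Of the stretching of the two forming bonds in the imaginary mode, C7-C2 makes up 73%, and of the stretching of the two forming bonds in the imaginary mode, S8-C3 makes up 27%.

Now the distances on the board, the carbon-carbon contact to begin with. The optimised structure has C7-C2 at 2.48 Å at the transition state. The forecast of 2.15 Å for C7-C2 is 0.33 Å shorter than the calculated value. We move across to the sulfur contact. Here the saddle point shows S8-C3 at 2.57 Å. The forecast of 2.65 Å for S8-C3 is 0.08 Å longer than the calculated value and counts as a hit. To give those distances a scale, we write the product end beside them: C7-C2 at 1.44 Å at the product end of the path and S8-C3 at 1.74 Å.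

How far have the bonds come, then? The bond orders are of Wiberg's kind, in the IAO basis and the charges are IAO charges, at B3LYP-D3(BJ)/def2-SVP. For the two new bonds, the saddle point has a C7-C2 bond order of 0.18 at the transition state and an S8-C3 bond order of 0.23. Inside the two partners, the same point has a C7-N6 bond order of 2.16 and a C2-C3 bond order of 2.46. C7-C2 stands at 14% of its change in bond order, and S8-C3 stands at 20% of its change in bond order. On average the two forming bonds stand at 17% of their change in bond order. As to where the saddle point stands on the path, the blind forecast that the transition state would be early holds: the saddle point is early.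

Next we want energies, and we begin with the frontier orbitals. The level is ωB97M-V/def2-TZVP//B3LYP-D3(BJ)/def2-SVP in the gas phase and the energies are given in electronic energy, unless something else is named; a barrier is counted from the complex of the two partners. Partner A brings the HOMO of partner A at -6.3 eV at B3LYP-D3(BJ)/def2-SVP and the LUMO of partner A at -2.6 eV at B3LYP-D3(BJ)/def2-SVP. Partner B brings the HOMO of partner B at -7.4 eV at B3LYP-D3(BJ)/def2-SVP and the LUMO of partner B at -1.8 eV at B3LYP-D3(BJ)/def2-SVP. The gap from the HOMO of partner A to the LUMO of partner B at B3LYP-D3(BJ)/def2-SVP, 4.5 eV, is smaller than the gap from the HOMO of partner B to the LUMO of partner A at B3LYP-D3(BJ)/def2-SVP, 4.8 eV. At the saddle point, charge has moved between them: partner A has given up 0.08 e of charge at the transition state, and partner B has taken up 0.08 e of charge at the transition state.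

What does it cost to bend the two molecules into the shapes they have at the saddle point? The electronic distortion energy of partner B at B3LYP-D3(BJ)/def2-SVP in the gas phase, 9.0 kcal/mol, is smaller than that of partner A, 11.9 kcal/mol. Paying against that cost is an electronic interaction energy of -16.0 kcal/mol between the two distorted partners at the transition state at B3LYP-D3(BJ)/def2-SVP in the gas phase. Looking along the whole path, we note a reaction energy in electronic energy between the minima at the two ends of the path at ωB97M-V/def2-TZVP//B3LYP-D3(BJ)/def2-SVP in the gas phase that comes to -88.8 kcal/mol.

That leaves the height of the pass. On the geometries optimised at B3LYP-D3(BJ)/def2-SVP, the saddle point's and those of the minima on both sides, the barrier in electronic energy above the complex of the two partners in the gas phase comes to 8.8 kcal/mol at B3LYP-D3(BJ)/def2-SVP, 10.6 kcal/mol at M06-2X/6-311+G(d,p), 10.4 kcal/mol at M06-2X/6-31G(d), 8.4 kcal/mol at PBE0-D3(BJ)/def2-TZVP and 9.6 kcal/mol at ωB97M-V/def2-TZVP. The blind forecast of 13.0 kcal/mol for the barrier in electronic energy above the complex of the two partners at ωB97M-V/def2-TZVP//B3LYP-D3(BJ)/def2-SVP in the gas phase lies 3.4 kcal/mol over the calculated value.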